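`C=C/[CH:5]=[N+:9](/C)[O-:2].O=[N+]([O-])[C:7]1=[CH:4]CCC1`

Start from what the drawings show. The nitrone partner is the same in both reactions, `C=C/[CH:5]=[N+:9](/C)[O-:2]`: C5 carries a vinyl group and a hydrogen, N9 carries a methyl group, and O2 is the formally negative oxygen on the positive nitrogen. The alkene partner is a five-membered carbon ring with its double bond between C7 and C4. C4 carries only a hydrogen, and C7 carries the group that varies. In the nitro member that alkene is `O=[N+]([O-])[C:7]1=[CH:4]CCC1`, and in the trifluoromethyl member it is `FC(F)(F)[C:7]1=[CH:4]CCC1`.

The whole reaction for the nitro member: `C=C/[CH:5]=[N+:9](/C)[O-:2].O=[N+]([O-])[C:7]1=[CH:4]CCC1>>C=C[C@@H:5]1[N:9](C)[O:2][C@:7]2([N+](=O)[O-])CCC[C@H:4]12`. For the trifluoromethyl member: `C=C/[CH:5]=[N+:9](/C)[O-:2].FC(F)(F)[C:7]1=[CH:4]CCC1>>C=C[C@@H:5]1[N:9](C)[O:2][C@:7]2(C(F)(F)F)CCC[C@H:4]12`. Two bonds form, C5-C4 and O2-C7. C5-N9 drops to a single bond, and C4-C7 drops to a single bond. In the product C7 holds O2, C4, a ring carbon and the varied group. The one change sits directly on a reacting atom, the carbon that gets the new bond to O2, and C4 is its neighbour.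

The forecaster reasoned that the nitro group would be a much stronger acceptor than the trifluoromethyl group. It reasoned that the nitro group would be conjugated with the alkene, and that the trifluoromethyl group would withdraw inductively only. Conjugation should lower the empty orbital of the alkene and polarize the double bond, leaving C4 ready for the nitrone carbon. Charge building at C7 should spread onto the nitro oxygens, and the trifluoromethyl group could offer nothing of the sort. The forecaster concluded that the nitro member would have the lower barrier, and it guessed a figure for the gap.

Unless the sentence names something else, read every energy as electronic energy at ωB97M-V/def2-TZVP on geometries from B3LYP-D3(BJ)/def2-SVP in the gas phase and every barrier as measured from the separated molecules. On the direction of the effect, the blind forecast that the nitro member would have the lower barrier holds: the barrier in electronic energy above the separated molecules at ωB97M-V/def2-TZVP//B3LYP-D3(BJ)/def2-SVP in the gas phase for the trifluoromethyl member, 15.0 kcal/mol, is higher than that for the nitro member, 11.1 kcal/mol. The blind forecast of 4.0 kcal/mol for the gap by which the nitro member would lie below the other, both barriers taken in electronic energy above the separated molecules at ωB97M-V/def2-TZVP//B3LYP-D3(BJ)/def2-SVP in the gas phase, came out 0.1 kcal/mol too large, which counts as a hit. With the group on C7 as the one thing changed, the barrier in electronic energy above the separated molecules at ωB97M-V/def2-TZVP//B3LYP-D3(BJ)/def2-SVP in the gas phase of the nitro member lies 3.9 kcal/mol below that of the trifluoromethyl member.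

Now the two transition states, one bond at a time. In both, the reacting atoms form a ring of five atoms. Begin at the atom that carries the group, with O2-C7. The optimised structures have 2.09 Å for C5-C4 and 2.05 Å for O2-C7 at the transition state of the nitro member, beside 2.20 Å for C5-C4 and 2.02 Å for O2-C7 at the transition state of the trifluoromethyl member. The bond orders are of Wiberg's kind, in the IAO basis, at B3LYP-D3(BJ)/def2-SVP. The two members are about the same in the O2-C7 distance and the mean share of their change in bond order that the two forming bonds have made, all at the transition state. Then the bond at C4, next to the group: C5-C4 at the transition state of the nitro member, 2.09 Å, is shorter than that bond at the transition state of the trifluoromethyl member, 2.20 Å.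

Then how evenly the two forming bonds run: the synchronicity at the transition state of the nitro member, 0.82, is smaller than that at the transition state of the trifluoromethyl member, 0.98. C5-C4 and O2-C7 are about equally far along at the transition state of the trifluoromethyl member. On the position along the path, the transition state is central in both members. Where the step ends: the reaction energy in electronic energy between the separate, relaxed molecules of the two sides at ωB97M-V/def2-TZVP//B3LYP-D3(BJ)/def2-SVP in the gas phase for the trifluoromethyl member, -33.9 kcal/mol, and that for the nitro member, -34.7 kcal/mol, are about the same.

And the C5-C4 distance at the transition state, does it go along with the barrier in this pair?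

In this pair the lower barrier in electronic energy above the separated molecules at ωB97M-V/def2-TZVP//B3LYP-D3(BJ)/def2-SVP in the gas phase goes with the shorter C5-C4 distance at the transition state.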